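Which bonds have to be made and broken in the step `COC[N+:4](=[CH2:1])[B-:6](F)(F)[CH2:8]/[CH:3]=[CH:9]/C>>COC[N:4]([CH2:1][C@@H:9](C)[CH:3]=[CH2:8])[B:6](F)F`, and what stands on each side of it?

As drawn, from left to right, this step is a transfer of the allyl group from boron to the imine carbon within the adduct of an allylborane with an imine, over a ring of six, giving an aminoborane.

The bond C9-C1 has to be made and the bond C8-B6 has to be broken. The left side is one molecule, `[CH2:1]=[N+:4](COC)[B-:6](F)(F)[CH2:8]/[CH:3]=[CH:9]/C`, and the right side is one molecule, `[CH2:8]=[CH:3][C@H:9](C)[CH2:1][N:4](COC)[B:6](F)F`. The reactant is neutral overall, with a formal plus charge on N4 and a formal minus charge on B6; the product carries no formal charges. C1 is the methylene end of the double bond N4-C1, and N4 bears a methoxymethyl group. N4-C1 drops to a single bond. B6 bears two fluorines, and C8 is the methylene carbon through which the allyl chain is attached to boron. With C8-B6 gone, B6 is three-coordinate. The double bond C9-C3 is drawn trans, and C9 bears a methyl group. C9-C3 drops to a single bond and C3-C8 rises to a double bond, which gives a vinyl group with C8 as its terminal methylene. The new bond C9-C1 makes C9 a stereocentre, drawn with one defined configuration.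

The level is B3LYP-D3(BJ)/def2-SVP in the gas phase, for geometries and harmonic frequencies too; the class is one in which one molecule becomes another; a reaction energy here is the product side's energy less the reactant side's, taken between the reactant and the product, each at its lowest located minimum; the free energies refer to 298.15 K and to ideal gases at 1 atm each; by the entropy term is meant minus the temperature times the step's change of entropy: plus where entropy falls, minus where it rises. This step's reaction energy: -27.5 kcal/mol in electronic energy, -26.0 kcal/mol in free energy; the correction is +1.5 kcal/mol. This correction is made of +1.7 kcal/mol in zero-point energy and thermal enthalpy and -0.2 kcal/mol in the entropy term. Over 17,607 computed steps of every class in which one molecule becomes another (up to 26 non-hydrogen atoms), the middle one of the corrections is +0.1 kcal/mol; four in five stay between -1.6 kcal/mol and +3.1 kcal/mol; for any such step of a class not counted here the rule by the count of molecules lets the electronic reaction energy stand as the estimate; margin 3.0 kcal/mol. +1.5 kcal/mol is the median correction of 192 counted steps of this one class; four in five of them lie from +0.5 kcal/mol to +2.6 kcal/mol; the step told here stands inside that range. To estimate the reaction energy in free energy of a further step of this class, add 1.5 kcal/mol to its electronic reaction energy and allow a margin of 1.1 kcal/mol, that range's farthest reach from its median, which covers at least four in five of the counted steps; it is the correction's spread that the margin measures: how accurate the reaction energy is at this level is another matter; 1.1 kcal/mol on a median correction of 1.5 kcal/mol: more than half: what the class adds for a further step is the direction of the correction more than a number. Here the rule by the count of molecules leaves -27.5 kcal/mol as it stands, and the calculation gives -26.0 kcal/mol: a gap of 1.5 kcal/mol, inside that rule's margin of 3.0 kcal/mol. With the class's median, -27.5 kcal/mol plus 1.5 kcal/mol, the estimate for this step, -26.0 kcal/mol, meets the computed value to the tenth; the nearer estimate is the class's.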